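`COC[CH2:9][S:5][S@:6](C)=[O:4]`

A methoxymethyl group sits on C9 and a methyl group on S6 in `COC[CH2:9][S:5][S@:6](C)=[O:4]`, and the other side of the step holds `COC[CH:9]=[S:5]` and `C[S:6][OH:4]`. As drawn, from left to right, this step is a syn elimination of a thiosulfinate over five centres, giving a thiocarbonyl compound and a sulfenic acid. In the thiosulfinate, C9 is a methylene carbon: it carries two hydrogens, one of them H9, and is bonded to S5. S5 is bonded to S6, which is drawn as a stereocentre with O4 on a double bond. The thiocarbonyl compound is a thioaldehyde, with one hydrogen on C9 and S5 as a terminal sulfur. The sulfenic acid has S6 bonded to a hydroxyl group made up of O4 and the former H9. New on the product side is the H9-O4 bond; C9-H9 and S5-S6 are gone. C9-S5 rises to a double bond, and S6-O4 drops to a single bond. The ring at the transition state holds five atoms: C9, S5, S6, O4 and H9. The two levels differ in how the energy is computed, not in the structures: the geometries are those of B3LYP-D3(BJ)/def2-SVP; the comparison is of electronic energies in the gas phase; by reaction energy is meant the difference between the separate, relaxed molecules of the two sides. For this step the calculation gives a reaction energy of 22.8 kcal/mol at M06-2X/def2-TZVP and of 24.1 kcal/mol at ωB97M-V/def2-TZVP; that is a shift of +1.3 kcal/mol. Over 96 counted steps of this class, the median shift is +1.5 kcal/mol and eight of ten fall between +0.9 kcal/mol and +2.0 kcal/mol; this step is among those counted and lies inside that span. For a further step of this class, the estimate of the reaction energy at ωB97M-V/def2-TZVP is the value at M06-2X/def2-TZVP plus 1.5 kcal/mol, usually to within 0.6 kcal/mol (how far that span reaches from its median); the margin is on the shift between the two levels alone, not on how accurate either level is. Applied to this step, the rule turns 22.8 kcal/mol into 24.3 kcal/mol (plus 1.5 kcal/mol); the value computed at ωB97M-V/def2-TZVP is 24.1 kcal/mol; the two values lie 0.2 kcal/mol apart, inside the margin; if the 1.5 kcal/mol is left out, the gap comes to 1.3 kcal/mol.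

How often such an estimate holds was counted on some computed cases of the class; for further cases it may hold less often.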